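Take `O=c1o[cH:3][cH:5][cH:9][cH:8]1.CC(C)[C:6](C)=[CH2:7]>>CC(C)[C@:6]1(C)[C@@H:3]2OC(=O)[C@@H:8]([CH:9]=[CH:5]2)[CH2:7]1`: two bonds have to be made, C8-C7 and C3-C6, and none has to be broken. As drawn, from left to right, this step is a Diels-Alder reaction of a 2-pyrone with an alkene. The pyrone `O=c1[cH:8][cH:9][cH:5][cH:3]o1` is a six-membered ring of five carbons and one oxygen, with its carbonyl carbon between the ring oxygen and C8. C3 stands on the other side of that oxygen, and the chain C3, C5, C9, C8 reacts at its two ends, each of the four carbons bearing one hydrogen. The alkene `[CH2:7]=[C:6](C)C(C)C` has two different ends: C7 is a methylene end, and C6 bears a methyl group and an isopropyl group. C8-C7 joins the methylene end to the carbon next to the carbonyl carbon; C3-C6 joins the substituted end to the carbon next to the ring oxygen. C7-C6 drops to a single bond. C5-C3 and C8-C9 drop to single bonds, and C9-C5 rises to a double bond. The product has a new six-carbon ring, bridged from C3 to C8 by the ester group. C6 now bears four carbons, and C7 is a ring methylene. Geometries from B3LYP-D3(BJ)/def2-SVP; on them electronic energies in the gas phase, barriers from the separated molecules. At M06-2X/def2-TZVP this step's barrier is 23.7 kcal/mol, at ωB97M-V/def2-TZVP 24.0 kcal/mol: a move by +0.3 kcal/mol. Among the 180 steps of its class computed alike the median move is +0.1 kcal/mol; between -0.3 kcal/mol and +0.4 kcal/mol lie eight of ten: this step lies inside that span. The class's median move is small, +0.1 kcal/mol, so it is the allowance that counts; the barrier at ωB97M-V/def2-TZVP of a next step computed alike is estimated by its barrier at M06-2X/def2-TZVP with the class's median added, give or take 0.4 kcal/mol: eight of ten or more of the counted steps lay inside. Left as it stands, this step's 23.7 kcal/mol at M06-2X/def2-TZVP lies 0.3 kcal/mol from its barrier at ωB97M-V/def2-TZVP; once the median is added the distance is 0.2 kcal/mol (the sum: 23.8 kcal/mol): within the allowance. This step belongs to the 180 steps counted.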